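Two bonds have to be made in `COc1ccc([CH:4]=[N+:1]=[N-:5])cc1.c1coc([C:3]#[CH:7])n1>>COc1ccc([C@@H:4]2[N:1]=[N:5][C:3](c3ncco3)=[CH:7]2)cc1`: C4-C7 and N5-C3. No bond is drawn as breaking outright. C4-N1 drops to a single bond, and C7-C3, drawn triple in the alkyne, is drawn double in the product. N1-N5 is drawn double on both sides. C4 is the diazo carbon and carries the methoxyphenyl ring along with one hydrogen; N1 is the central nitrogen and N5 the terminal one. In the alkyne, C3 carries the oxazole ring and C7 is the terminal carbon with its hydrogen. In the product, C4, N1, N5, C3 and C7 make up a ring of five atoms, with N1 bound to C4 and N5 bound to C3. As drawn, from left to right, this step is a 1,3-dipolar cycloaddition of a diazo compound to an alkyne.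

At the saddle point between the two sides, the reacting atoms form a ring of five atoms. That saddle point and the minima on both sides were optimised at B3LYP-D3(BJ)/def2-SVP, and each other level named below is a single point on those geometries. How high does the saddle point stand above the separated molecules, and what reaction energy goes with it? How far does each number differ from one level to the next? Unless the sentence names something else, read every energy as electronic energy at B3LYP-D3(BJ)/def2-SVP in the gas phase and every barrier as measured from the separated molecules. For the saddle point itself, the calculation gives a barrier of 9.9 kcal/mol above the separated molecules, in electronic energy at B3LYP-D3(BJ)/def2-SVP in the gas phase. The step as a whole comes with a reaction energy that comes to -52.0 kcal/mol between the separate, relaxed molecules of the two sides, in electronic energy at B3LYP-D3(BJ)/def2-SVP in the gas phase.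

What numbers belong to B3LYP-D3(BJ)/6-31G(d), which shares its functional with the geometry's level and has a different basis set? Its single point yields a barrier of 8.2 kcal/mol above the separated molecules, in electronic energy at B3LYP-D3(BJ)/6-31G(d)//B3LYP-D3(BJ)/def2-SVP in the gas phase. The reaction carries a reaction energy that comes to -56.2 kcal/mol between the separate, relaxed molecules of the two sides, in electronic energy at B3LYP-D3(BJ)/6-31G(d)//B3LYP-D3(BJ)/def2-SVP in the gas phase. In electronic energy in the gas phase, the change from B3LYP-D3(BJ)/def2-SVP to B3LYP-D3(BJ)/6-31G(d)//B3LYP-D3(BJ)/def2-SVP lowers the barrier, counted from the separated molecules, by 1.7 kcal/mol.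

A second functional enters next, with two different basis sets. What does each of these two give on those geometries? The former yields a barrier of 12.8 kcal/mol above the separated molecules, in electronic energy at M06-2X/6-311+G(d,p)//B3LYP-D3(BJ)/def2-SVP in the gas phase. For the whole step it has a reaction energy that comes to -53.8 kcal/mol between the separate, relaxed molecules of the two sides, in electronic energy at M06-2X/6-311+G(d,p)//B3LYP-D3(BJ)/def2-SVP in the gas phase. In electronic energy in the gas phase, the change from B3LYP-D3(BJ)/def2-SVP to M06-2X/6-311+G(d,p)//B3LYP-D3(BJ)/def2-SVP raises the barrier, counted from the separated molecules, by 2.9 kcal/mol. The latter, with its own basis set, yields a barrier of 15.0 kcal/mol above the separated molecules, in electronic energy at M06-2X/def2-TZVP//B3LYP-D3(BJ)/def2-SVP in the gas phase. Over the whole step it has a reaction energy that comes to -50.9 kcal/mol between the separate, relaxed molecules of the two sides, in electronic energy at M06-2X/def2-TZVP//B3LYP-D3(BJ)/def2-SVP in the gas phase. In electronic energy in the gas phase, the change from B3LYP-D3(BJ)/def2-SVP to M06-2X/def2-TZVP//B3LYP-D3(BJ)/def2-SVP raises the barrier, counted from the separated molecules, by 5.1 kcal/mol.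

A third functional remains, with the basis set just named. What are its two numbers? Here the saddle point comes out with a barrier of 13.0 kcal/mol above the separated molecules, in electronic energy at ωB97M-V/def2-TZVP//B3LYP-D3(BJ)/def2-SVP in the gas phase. The whole step comes with a reaction energy that comes to -56.6 kcal/mol between the separate, relaxed molecules of the two sides, in electronic energy at ωB97M-V/def2-TZVP//B3LYP-D3(BJ)/def2-SVP in the gas phase. In electronic energy in the gas phase, the change from B3LYP-D3(BJ)/def2-SVP to ωB97M-V/def2-TZVP//B3LYP-D3(BJ)/def2-SVP raises the barrier, counted from the separated molecules, by 3.1 kcal/mol.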